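The bonds to be made and broken can be read from the drawn reaction: `O=C1CC[N+:7](=[CH2:3])[N-:4]1.COC(=O)[CH:9]=[CH2:5]>>COC(=O)[C@@H:9]1[N:4]2C(=O)CC[N:7]2[CH2:3][CH2:5]1`. As drawn, from left to right, this step is a 1,3-dipolar cycloaddition of an azomethine imine to an alkene. The azomethine imine is a five-membered ring of N4, N7, two methylene carbons and a carbonyl carbon. N4 carries the formal negative charge and is bonded to the carbonyl carbon, while N7 carries the formal positive charge and a double bond to the exocyclic methylene carbon C3. The alkene has a terminal methylene carbon, C5, and a carbon, C9, that bears one hydrogen and a methoxycarbonyl group. Two bonds form, C3-C5 and N4-C9. C3-N7 drops to a single bond, and C5-C9 drops to a single bond; each atom pair stays joined, so what is broken in each case is the double bond alone. The product carries no formal charge. Its new five-membered ring consists of N4, N7, C3, C5 and C9 and shares both nitrogen atoms with the original ring. C9 is a stereocentre in the product as drawn. The transition state of this step is exo, with the ester carbonyl group s-cis to the reacting C5-C9 double bond. Barriers are told in electronic energy, at B3LYP-D3(BJ)/def2-SVP; every structure stays as optimised in the gas phase; a solvent model changes the energy alone; the zero of every barrier is the separated molecules. This step's barrier stands at 3.1 kcal/mol in a conductor-like polarizable continuum model of acetonitrile and at 2.5 kcal/mol in the SMD (solvation model based on density) continuum model of acetonitrile: a change of -0.6 kcal/mol. With 247 steps of this class counted, this change of model moves the barrier by -0.7 kcal/mol in the median; -1.2 kcal/mol to -0.4 kcal/mol covers eight of ten steps; this step is one of the counted; it lies within that span. As for a further step of this class, the class's rule gives that step's barrier in the SMD model of acetonitrile as the one in the conductor-like model of acetonitrile less 0.7 kcal/mol, the margin being 0.5 kcal/mol (so far does the span reach from its median); the margin takes up the spread of the shift: how near a continuum model comes to a real solvent is another matter; more than half of the median shift is margin here (0.5 kcal/mol of 0.7 kcal/mol): the direction carries to a further step, the size much less so. On the present step 3.1 kcal/mol less 0.7 kcal/mol comes out at 2.4 kcal/mol, and the calculation in the SMD model of acetonitrile has 2.5 kcal/mol, a distance of 0.1 kcal/mol, inside the margin; the barrier in the conductor-like model of acetonitrile, left as it is, lies 0.6 kcal/mol from the value computed in the SMD model of acetonitrile.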